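`CC(C)[C:2]([O:6][CH2:9][CH:3]=[CH2:1])=[S:8]>>CC(C)[C:2](=[O:6])[S:8][CH2:1][CH:3]=[CH2:9]`

`FC(F)(F)[C:2]([O:6][CH2:9][CH:3]=[CH2:1])=[S:8]>>FC(F)(F)[C:2](=[O:6])[S:8][CH2:1][CH:3]=[CH2:9]`

The two reactions drawn here belong to one class: read from left to right, each is a [3,3] rearrangement of an O-allylic thiono compound to the S-allylic thiolo compound, drawn as one step.

The working part of these molecules is the same in the isopropyl member and the trifluoromethyl member: an allyl group on oxygen, joined through O6 to the thiocarbonyl carbon C2, which carries S8 by a double bond. Reading along the chain gives S8, C2, O6, C9, C3 and C1, six atoms with a double bond at each end. In both reactions S8-C1 forms and O6-C9 breaks. The double bonds shift in the same step: C2-O6 rises to a double bond, S8-C2 drops to a single bond, C9-C3 rises to a double bond and C3-C1 drops to a single bond. One group separates the two reactions, and it sits on C2. The isopropyl member has a carbon there bearing two methyl groups and a hydrogen; the trifluoromethyl member has a carbon bearing three fluorines. C2 keeps the same three neighbours throughout, and it stands next to O6 and S8, the atoms at which bonds break and form. Each product has a carbonyl at C2, with O6 as its oxygen, and an allyl group on S8, attached through C1, with C3 and C9 now the alkene.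

The barriers are given at B3LYP-D3(BJ)/def2-SVP, in the gas phase, all of them; either member's barrier starts from the reactant at its lowest located minimum; gaps of 1.0 kcal/mol or less are left uncalled; both kinds of energy rest on the geometries computed at B3LYP-D3(BJ)/def2-SVP, and the harmonic frequencies are computed there too; 298.15 K and 1 atm, ideal gas, are the conditions of the free energies. Each member's transition state is a chair; the boat paths are not compared here.

In electronic energy the calculation gives 30.1 kcal/mol for the isopropyl member and 24.7 kcal/mol for the trifluoromethyl member, a gap of 5.4 kcal/mol with the trifluoromethyl member as the lower.

In free energy the barrier is 28.8 kcal/mol for the isopropyl member and 24.8 kcal/mol for the trifluoromethyl member, a gap of 4.0 kcal/mol with the trifluoromethyl member as the lower.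

The barriers move by -1.3 kcal/mol for the isopropyl member and by +0.1 kcal/mol for the trifluoromethyl member between electronic energy and free energy; the gap between the two, counted as the trifluoromethyl member's barrier less the isopropyl member's, changes from -5.4 kcal/mol to -4.0 kcal/mol, by 1.4 kcal/mol.

Taking the counted pairs of the class together, 143 pairs of 121 reactions, barriers move by 0.8 kcal/mol in the median, gaps by 0.5 kcal/mol, each taken without its sign; in eight of ten pairs the gap moves by 1.1 kcal/mol at most; the order that is called in electronic energy, in 79 pairs, stands in free energy in 61, is turned round in none and is too close to call in 18; this pair is one of those counted.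

Where a further pair of the class comes in, the gap in electronic energy carries over to free energy as it is, within 1.1 kcal/mol in eight cases of ten; against a gap's 0.5 kcal/mol, a barrier's own median move is 0.8 kcal/mol: more, but not twice as much; these numbers are on the change of the kind of energy alone, not on how true the harmonic treatment is.

With 1.4 kcal/mol, the move of this pair's gap lies beyond the allowance of 1.1 kcal/mol; and the order stands: the lower barrier is the trifluoromethyl member's in electronic energy and in free energy.

How often such an estimate holds was counted on some computed cases of the class; for further cases it may hold less often.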